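What could the forecaster see, and what could it not? It had the drawn structures and the list of bonds that change, and it had no number from the calculation. The drawing is this: `[C@H]1(C(C)(C)C)CS[C@@H](c2[c:8]([O-:1])c(cc(c2)[N+](=O)[O-])Br)SC1.[CH3:4][Cl:5]>>S1C[C@H](CS[C@H]1c1cc([N+]([O-])=O)cc(Br)[c:8]1[O:1][CH3:4])C(C)(C)C.[Cl-:5]`. What happens here is an SN2 attack on an alkyl halide by an aryloxide.

What can be read off that drawing? In the substrate O1 bears the negative charge and is bonded to C8 of a benzene ring. That ring also carries a nitro group, a bromine and a six-membered ring with two sulfur atoms, and this last ring bears a tert-butyl group. In the chloromethane C4 is bonded to Cl5. Between the two sides O1-C4 forms and C4-Cl5 breaks.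

What would someone make of this with the drawing alone? The forecaster reasoned that the nitro group para to O1 pulled the negative charge deep into the ring. It reasoned that the ortho bromine added an inductive pull. The forecaster concluded that O1 was a weak nucleophile. The forecaster expected a barrier above that of a simple alkoxide. It reasoned, mistakenly, that charge-dipole attraction would be lost as charge was pulled out of the ring onto O1; what such a shift costs is resonance stabilisation. The forecaster expected C4-Cl5 to be stretched and O1-C4 to be partly formed at the transition state, with the two bonds about evenly advanced.

The first thing to establish is the height of the climb, and that needs a stated basis. A neural network potential named OrbMol v2 yielded both geometries and energies. Values are gas-phase free energy (Grimme's treatment of low modes, 1 atm and 298 K), counted from the complex of both partners, except where stated. The calculation shows a barrier that comes to 24.5 kcal/mol. The blind guess of 24.0 kcal/mol for the barrier turned out 0.5 kcal/mol too low. One starting conformer underlies the barrier.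

A height alone leaves open what the saddle point looks like. GFN2-xTB supplied both the charges and the Wiberg bond orders. Has charge moved between the two reactants? The substrate has given up charge at the transition state, and the chloromethane has taken up charge at the saddle point. How far have the bonds changed there? The saddle point has an O1-C4 bond order of 0.46 in the transition state and a C4-Cl5 bond order of 0.40. For the bond from the ring to oxygen, the same structure has a C8-O1 bond order of 1.34.

Distances are the remaining question. Take the carbon-chlorine bond: the optimised structures have C4-Cl5 of length 1.80 Å at the path's reactant end and C4-Cl5 at 2.38 Å at the transition state. The guess of 2.19 Å for C4-Cl5 ended up 0.19 Å too short. What of the carbon-oxygen bond that forms? Here the computed structures have an O1-C4 separation of 1.44 Å at the product end of the path and O1-C4 at 1.88 Å at the saddle. The guess of 1.95 Å for O1-C4 was 0.07 Å too long. The potential stands in for ωB97M-V with def2-TZVPD.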